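What the forecaster had: the drawn structures, the list of bonds that change and the questions asked. It had no number from the calculation. The step as drawn: `C=C/[CH:2]=[N+:7](\C)[CH2-:5].CO[C:9]#[CH:4]>>C=C[C@@H:2]1[N:7](C)[CH2:5][C:9](OC)=[CH:4]1`.

The step drawn here, read from left to right, is a 1,3-dipolar cycloaddition of an azomethine ylide to an alkyne.

Partner A is `C=C/[CH:2]=[N+:7](/[CH2-:5])C`, which bears C2, C5 and N7, and partner B is `[CH:4]#[C:9]OC`, which bears C4 and C9.

Reading the drawing before anything else. In partner A, N7 carries a methyl group and sits between C2 and C5. C2 carries the vinyl group, and C5 is a bare methylene end. N7 has a formal positive charge and C5 a formal negative one. In partner B, C9 carries the methoxy group and C4 is the terminal alkyne carbon. C2-C4 and C5-C9 form, and the product is a five-membered ring of C2, N7, C5, C9 and C4. C2-N7 drops to a single bond, and the triple bond C4-C9 ends up as a double bond.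

Now the forecast, in brief. The forecaster reasoned that partner A would be a nucleophilic dipole with a high occupied orbital. It expected the main orbital pairing to be partner A donating into the empty orbital of partner B. The forecaster argued that the methoxy group would raise that empty orbital and widen the gap. The vinyl group on C2 should also stabilize partner A somewhat and add a little to the barrier. The forecaster then guessed a value for the barrier above the separated molecules.

For the lengths, the forecaster judged C5 to be the more nucleophilic end of the ylide, with C2 softened by the vinyl group. C9 was thought to be the electrophilic end of the alkyne. The forecaster concluded that C5-C9 would be the shorter forming bond and that C2-C4 would stay longer. It guessed a length for each. The forecaster inferred from a strongly exothermic step that the transition state would come early.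

Now the calculation. Unless something else is named, an energy here is an electronic energy at ωB97M-V/def2-TZVP on geometries from B3LYP-D3(BJ)/def2-SVP in the gas phase and a barrier is counted from the separated molecules.

Orbitals to begin with. Partner A has the HOMO of partner A at -4.2 eV at B3LYP-D3(BJ)/def2-SVP and the LUMO of partner A at -0.9 eV at B3LYP-D3(BJ)/def2-SVP. Partner B has the HOMO of partner B at -6.6 eV at B3LYP-D3(BJ)/def2-SVP and the LUMO of partner B at 1.3 eV at B3LYP-D3(BJ)/def2-SVP. Across the two partners that makes a gap of 5.5 eV from the HOMO of partner A to the LUMO of partner B at B3LYP-D3(BJ)/def2-SVP, and in the opposite sense a gap of 5.7 eV from the HOMO of partner B to the LUMO of partner A at B3LYP-D3(BJ)/def2-SVP.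

Next, the height of the saddle point. The two partners meet in a complex, and from there the calculation finds a barrier of 3.8 kcal/mol above the complex of the two partners, in electronic energy at ωB97M-V/def2-TZVP//B3LYP-D3(BJ)/def2-SVP in the gas phase. The second figure for the same saddle point is a barrier of -0.5 kcal/mol above the separated molecules, in electronic energy at ωB97M-V/def2-TZVP//B3LYP-D3(BJ)/def2-SVP in the gas phase.

The blind forecast of 14.0 kcal/mol for the barrier in electronic energy above the separated molecules at ωB97M-V/def2-TZVP//B3LYP-D3(BJ)/def2-SVP in the gas phase came out 14.5 kcal/mol too high.

Counted from the separated molecules this barrier is negative: the two first bind to a complex 4.3 kcal/mol below them, and the saddle point still lies below where they started.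

Over the whole step the calculation arrives at a reaction energy of -94.4 kcal/mol between the separate, relaxed molecules of the two sides, in electronic energy at ωB97M-V/def2-TZVP//B3LYP-D3(BJ)/def2-SVP in the gas phase.

What the saddle point costs each partner, and what it pays back: the electronic distortion energy of partner A at B3LYP-D3(BJ)/def2-SVP in the gas phase, 3.6 kcal/mol, is smaller than that of partner B, 5.9 kcal/mol. Between the two distorted partners there is an electronic interaction energy of -11.5 kcal/mol between the two distorted partners at the transition state at B3LYP-D3(BJ)/def2-SVP in the gas phase.

On to the geometry of the two new bonds. The optimised structure has a C5-C9 distance of 2.38 Å at the transition state.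

The forecast of 2.25 Å for C5-C9 came out 0.13 Å too short, which counts as a hit.

The other new bond has a C2-C4 distance of 2.68 Å; the forecast of 2.45 Å for C2-C4 came out 0.23 Å too short.

For scale, the product has a C2-C4 distance of 1.51 Å at the product end of the path and a C5-C9 distance of 1.50 Å.

How far along is the saddle point, then? Definitions for these notes: by bond order is meant the Wiberg bond order in the IAO basis, by charge the IAO charge, at B3LYP-D3(BJ)/def2-SVP. The two new bonds stand at a C2-C4 bond order of 0.14 at the transition state and a C5-C9 bond order of 0.20. The bonds already present in the partners show a C2-N7 bond order of 1.31, a C4-C9 bond order of 2.56 and an N7-C5 bond order of 1.33. Charge has moved between the partners: partner A has given up 0.13 e of charge at the transition state, and partner B has taken up 0.13 e of charge at the transition state. The path runs in one stage. In terms of progress, C2-C4 has made 13% of its change in bond order at the transition state, and C5-C9 has made 19% of its change in bond order. On average the two forming bonds stand at 16% of their change in bond order, with a synchronicity of 0.80 at the transition state.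

The blind forecast that the transition state would be early holds: the transition state is early.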